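`C[CH2:2]O[C:6](CO)=[O:5]`

A methyl group on C2 and a hydroxymethyl group on C6 are the groups that sit at the reacting atoms of `C[CH2:2]O[C:6](CO)=[O:5]>>C[C@H:2]1O[C@@:6]1(CO)[OH:5]`.

In this step, as in every member of its class, a carbon-carbon bond forms, a hydrogen-oxygen bond forms, a carbon-hydrogen bond breaks and a carbon-oxygen double bond becomes a single bond; the members are steps that start from one molecule, all from two public data sets and recomputed here. The class takes in which changing bonds share an atom and leaves out all else in a structure; in size the members go up to 10 non-hydrogen atoms.

What is the starting molecule? It is an ester of hydroxyacetic acid, with an ethyl group on the single-bonded oxygen of the ester group. C6 is the carbonyl carbon: it is double-bonded to O5 and also bonded to the ester oxygen and the hydroxymethyl group. C2 is the methylene carbon of the ethyl group, bonded to the ester oxygen, the methyl group, H2 and one further hydrogen. The ester oxygen links C2 and C6.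

Which bonds change? C2-H2 breaks and O5-H2 forms. C2-C6 forms, and C6-O5 drops to a single bond.

Which atoms make up the saddle point's ring? C2, H2, O5 and C6 form a ring of four atoms there.

What is new in the product? A three-membered ring now holds C2, C6 and the former ester oxygen. C6 bears a hydroxyl group, made up of O5 and the former H2, beside the hydroxymethyl group, and C2 bears the methyl group and one hydrogen.

Both barriers count from the minimum at the reactant end of the path, at B3LYP-D3(BJ)/def2-SVP in the gas phase, with geometries and harmonic frequencies of that level; in this class one molecule passes through the saddle point. No vibration is ever at rest; what all of them keep at absolute zero is the zero-point energy, and its change enters the barrier. With zero-point energy the barrier of this step reads 90.3 kcal/mol, in electronic energy 93.4 kcal/mol: they differ by the correction, -3.1 kcal/mol. Over 96 counted steps of the class: a median correction of -3.5 kcal/mol, -4.5 kcal/mol to -2.6 kcal/mol for four in five; this step's correction lies inside that range. To estimate a further step of this class, take 3.5 kcal/mol off its electronic barrier and expect to be within 1.0 kcal/mol, as for at least four in five counted steps. Here: 89.9 kcal/mol with the median correction, 90.3 kcal/mol by the calculation: 0.4 kcal/mol apart, inside the margin.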